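What changes in this ring closure when a 2-furyl group stands where a 4-fluorophenyl group stood? I start from the structures. The 4-fluorophenyl member is drawn as `C[C:9]([CH:8]=[CH2:4])=[CH2:1].Fc1ccc(C[CH:7]=[O:6])cc1>>C[C:9]1=[CH:8][CH2:4][O:6][C@@H:7](Cc2ccc(F)cc2)[CH2:1]1`. The 2-furyl member is drawn as `C[C:9]([CH:8]=[CH2:4])=[CH2:1].c1coc(C[CH:7]=[O:6])c1>>C[C:9]1=[CH:8][CH2:4][O:6][C@H:7](Cc2ccco2)[CH2:1]1`. Both members share the diene `C=CC(=C)C`.

I read off the bonds. Two bonds form: C1-C7 and C4-O6. C7-O6 drops to a single bond. C1-C9 drops to a single bond, and so does C8-C4. C9-C8 rises to a double bond. The product ring holds six atoms: C1, C9, C8, C4, O6 and C7.

Now I place the change. C7 takes on a new bond. C7 also carries a methylene group, and that methylene carries the varied ring. The methylene is next to a reacting atom. The varied group stands one atom beyond it, outside the new ring.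

That leaves three open questions. Does a change at this position reach the barrier? Does it reach the new bond at C7? Does it reach the new bond at O6?

I take the barrier now, and I fix the convention for it: unless something else is named, barriers are counted from the separated molecules and given in electronic energy, in the gas phase, at ωB97M-V/def2-TZVP//B3LYP-D3(BJ)/def2-SVP. In the calculation, from the 2-furyl member to the 4-fluorophenyl member the barrier in electronic energy above the separated molecules at ωB97M-V/def2-TZVP//B3LYP-D3(BJ)/def2-SVP in the gas phase goes up by 1.8 kcal/mol, from 22.8 kcal/mol to 24.6 kcal/mol.

Next I look at each transition state. In both members the reacting atoms form a ring of six atoms, and the shape is endo. For the bonds, by bond order is meant the Wiberg bond order in the IAO basis, by charge the IAO charge, at B3LYP-D3(BJ)/def2-SVP. Where does each saddle point stand on the path? The transition state is central in both members.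

I take C1-C7 next: C7 is the reacting atom joined to the methylene. Then comes C4-O6, with O6 bonded to C7. How far has each of these bonds come, and what charge sits on each of their four atoms? I set the members side by side. The two members are about the same in the share of its change in bond order that C1-C7 has made, the share of its change in bond order that C4-O6 has made, the charge on C1, the charge on C4, the charge on C7 and the charge on O6, all at the transition state.

Where does the step end? I compare the two products with their starting molecules. The reaction energy in electronic energy between the separate, relaxed molecules of the two sides at ωB97M-V/def2-TZVP//B3LYP-D3(BJ)/def2-SVP in the gas phase for the 2-furyl member, -30.1 kcal/mol, and that for the 4-fluorophenyl member, -29.2 kcal/mol, are about the same.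

I take one last look at the barriers. The barrier in electronic energy above the separated molecules at B3LYP-D3(BJ)/def2-SVP in the gas phase for the 2-furyl member, 17.8 kcal/mol, and that for the 4-fluorophenyl member, 18.7 kcal/mol, are about the same.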